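Let us start at the reactant end, where you see two separate molecules and every bond is still as drawn. One is `Fc1ccccc1[C:7]#[N+:4][O-:9]`: a benzene ring carrying a fluorine atom, and next to it a chain of three atoms, C7, N4 and O9, with a formal positive charge on N4 and a formal negative charge on O9. The other is `C1[CH:2]=[CH:5]1`, a ring of three carbon atoms in which C2 and C5 share a double bond.

Now look at the product, `Fc1ccccc1[C:7]1=[N:4][O:9][C@@H:5]2C[C@H:2]12`. What has to happen to get there? C7-C2 forms and O9-C5 forms. That joins both ends of the three-atom chain to the two alkene carbons, so a new ring of five atoms closes, made of C7, N4, O9, C5 and C2. The three-membered ring stays, and it shares the C2-C5 edge with the new ring. As drawn, C7-N4 drops to a double bond, and C2-C5 drops to a single bond.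

That leaves you with questions that the drawing cannot answer. Where along the path does the transition state lie? How high is it? And how long are the two new bonds at each place you stop?

Two conventions come in here. For the bonds, bond orders are Wiberg bond orders in the IAO basis and charges are IAO charges. For the energies, energies are given in electronic energy at B3LYP-D3(BJ)/def2-SVP in the gas phase, unless something else is named, and a barrier is counted from the complex of the two partners.

Walk along the path now and keep your eye on the two gaps, from C7 to C2 and from O9 to C5. At your opening stop, 3% into the stretch of the path in which the bonds change, the electronic energy at B3LYP-D3(BJ)/def2-SVP in the gas phase stands at 7.1 kcal/mol above the complex of the two partners; C7-C2 is 2.53 Å long (bond order 0.07), O9-C5 is 2.60 Å long (0.06).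

Where is the top? The calculation finds that the transition state lies at 24% of the stretch of the path in which the bonds change. And what kind of transition state is that? Here judged by how far the bond changes have come, the transition state is early. How high is it? The climb along this path is a barrier in electronic energy above the complex of the two partners at B3LYP-D3(BJ)/def2-SVP in the gas phase that comes to 10.6 kcal/mol. On the same geometries, a second computed value is a barrier in electronic energy above the complex of the two partners at ωB97M-V/def2-TZVP//B3LYP-D3(BJ)/def2-SVP in the gas phase that comes to 13.1 kcal/mol.

Is there a stop on the way down, an intermediate in which the ring is still open? In the calculation, the path runs in one stage.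

You will also want to know how each new bond comes along. For the carbon-carbon bond, C7-C2 reaches half of its change at 41% of the stretch of the path in which the bonds change. For the carbon-oxygen bond, O9-C5 reaches half of its change at 52% of that stretch.

Move on past the top toward the product end, and look once more at the same two gaps and at the energy. At this stop, 75% into the stretch of the path in which the bonds change, the electronic energy at B3LYP-D3(BJ)/def2-SVP in the gas phase stands at 27.6 kcal/mol below the complex of the two partners; C7-C2 is 1.64 Å long (bond order 0.92), O9-C5 is 1.91 Å long (0.69).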